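In `CCO/[C:3]([C:4](C)=[O:6])=[C:8](\C)[CH3:2]>>CCO/[C:3](=[C:4](\C)[OH:6])[C:8](C)=[CH2:2]`, the bond to be made is H2-O6 and the bond to be broken is H2-C2. As drawn, from left to right, this step is a [1,5] sigmatropic shift of hydrogen from a methyl group, cis to the carbonyl group, to the oxygen of an enone or enal, giving a dienol. The reactant, `CCO[C:3]([C:4](C)=[O:6])=[C:8](C)[CH3:2]`, is an enone whose carbon-carbon double bond joins C3 to C8. C3 carries an ethoxy group and is bonded to the carbonyl carbon C4. C4 carries a methyl group and the carbonyl oxygen O6. C8 carries two methyl groups, and the one labelled C2 holds H2. Five heavy atoms link the two ends of the shift, in the sequence C2, C8, C3, C4, O6. H2 passes from C2 to O6. The product, `[CH2:2]=[C:8](C)/[C:3](OCC)=[C:4](/C)[OH:6]`, is a dienol in which O6 and H2 make up a hydroxyl group on C4, and C2 is a terminal methylene carbon on C8. C2-C8 rises to a double bond, and C8-C3 drops to a single bond. C3-C4 rises to a double bond, and C4-O6 drops to a single bond. On the product side, the ethoxy group stands on one carbon of the enol double bond, C3, while the hydroxyl and methyl groups stand on the other, C4. The comparison is of electronic energies in the gas phase; each reaction energy is taken between the reactant and the product, each at its lowest located minimum; one set of geometries, optimised at B3LYP-D3(BJ)/def2-SVP, serves both levels. For this step the calculation gives a reaction energy of 11.7 kcal/mol at M06-2X/def2-TZVP and of 13.3 kcal/mol at ωB97M-V/def2-TZVP: a shift of +1.6 kcal/mol. In this class, with 153 steps counted, the shift has its median at +1.8 kcal/mol; +1.5 kcal/mol to +2.0 kcal/mol holds eight of ten; this step, one of those counted, lies inside that span. For a further step in this class, add 1.8 kcal/mol to its reaction energy at M06-2X/def2-TZVP to estimate the one at ωB97M-V/def2-TZVP; the margin is 0.3 kcal/mol, that span's farthest reach from its median; the margin is on the shift between the two levels alone, not on how accurate either level is. Applied to this step, the rule turns 11.7 kcal/mol into 13.5 kcal/mol (plus 1.8 kcal/mol), where ωB97M-V/def2-TZVP gives 13.3 kcal/mol, 0.2 kcal/mol away, inside the margin.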